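`[H]/[N:5]=[N:2]/C=O.[NH3:9]`

What happens when ammonia meets a molecule with a formyl group on a nitrogen-nitrogen double bond, and how high is the climb?

Let us take it slowly, and start with the drawing. The formyl group sits on N2, and N2 is double-bonded to N5. N5 carries a single hydrogen and nothing else. The partner is ammonia, with N9 at its centre and H9 as one of its three hydrogens. The reaction as drawn is `[H]/[N:5]=[N:2]/C=O.[NH3:9]>>O=C[N:2]([NH2:5])[NH2:9]`. On the right, N2 keeps its formyl group and now also carries N9 as an amino group. N5 now bears two hydrogens, one of them the former H9. Reading across the arrow, N2-N9 forms, N5-H9 forms, N9-H9 breaks, and N2-N5 drops to a single bond, all in the same step. At the transition state the reacting atoms form a ring of four atoms.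

A forecaster who saw only these structures would reason like this. The forecaster reasoned that conjugation with the carbonyl would pull electron density from N2 toward the oxygen. It thought that N2 would then be the electron-poor end and N5 the more basic end, but it was mistaken about N2: conjugation with the carbonyl makes the far nitrogen, N5, the electrophilic end. The forecaster argued that the polarisation it had assumed would stabilise the charge building up in the transition state. It reasoned that a ring of four atoms with a hydrogen in transit would still cost energy, and that ammonia would be a weak nucleophile with no second molecule to relay the proton. The forecaster expected the attack of N9 on N2 to run ahead of the proton transfer, with H9 still largely on N9 while the new bond was forming. It judged that this uneven timing would give no intermediate, and that the path would have a single saddle and descend in one stage. The forecaster concluded that a fairly high barrier for a moderately exothermic process would make the transition state central.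

Now we can walk along the path with the calculation in hand, and a word on conventions comes before any number. Barriers are counted from the complex of the two partners; unless something else is named they are given in electronic energy, in the gas phase, at B3LYP-D3(BJ)/def2-SVP. In the same way, the bond orders are of Wiberg's kind, in the IAO basis.

Keep your eye on the distance between N9 and N2, and on where H9 stands between N9 and N5. We stop once on the climb. 27% into the stretch of the path in which the bonds change, the electronic energy at B3LYP-D3(BJ)/def2-SVP in the gas phase stands at 20.9 kcal/mol above the complex of the two partners; N5-H9 is 2.44 Å long (bond order 0.01), N2-N9 is 1.92 Å long (0.30), N9-H9 is 1.02 Å long (0.91).

Now go on to the top of the profile. Where does the transition state lie? The transition state comes at 76% of the stretch of the path in which the bonds change. At that saddle point the calculation gives a barrier in electronic energy above the complex of the two partners at B3LYP-D3(BJ)/def2-SVP in the gas phase that comes to 44.5 kcal/mol. Beside it stands a barrier in electronic energy above the complex of the two partners at ωB97M-V/def2-TZVP//B3LYP-D3(BJ)/def2-SVP in the gas phase that comes to 46.2 kcal/mol. As for the height, the blind forecast of 36.0 kcal/mol for the barrier in electronic energy above the complex of the two partners at B3LYP-D3(BJ)/def2-SVP in the gas phase came out 8.5 kcal/mol too low.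

Do the bonds change together, or one after the other? Take the new nitrogen-nitrogen bond and then the two bonds of the travelling hydrogen. N2-N9 reaches half of its change at 47% of the stretch of the path in which the bonds change. N9-H9 reaches half of its change at 80% of that stretch, and N5-H9 reaches half of its change at 81% of that stretch. Along the path N9-H9 and N5-H9 change together. Along the path N5-H9 lags behind N2-N9. Turning to the sequence, the blind forecast that N2-N9 would change before N9-H9 along the path holds: along the path N2-N9 changes before N9-H9.

Two questions about the whole path remain, its position and its shape. The forecast that the transition state would be central holds: judged by how far the bond changes have come, the transition state is central. For the profile as a whole, the forecast that the path would run in one stage holds: the path runs in one stage.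

Now look at H9 once more, on the far side of the top. Which nitrogen holds it here? 99% into the stretch of the path in which the bonds change, the electronic energy at B3LYP-D3(BJ)/def2-SVP in the gas phase stands at 1.0 kcal/mol above the complex of the two partners; N5-H9 is 1.03 Å long (bond order 0.84), N2-N9 is 1.44 Å long (1.00), N9-H9 is 1.79 Å long (0.07). At 99% of that stretch the path is not yet at its end: the energy there lies 16.8 kcal/mol above the minimum at the product end of the path. The calculation gives a reaction energy of -15.8 kcal/mol in electronic energy between the minima at the two ends of the path at B3LYP-D3(BJ)/def2-SVP in the gas phase.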